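Through this step every bond stays where it is, and the form at the outset and the form at the finish are drawn alike. Take `[c:4]1([NH:1][C:6](=[O:7])[CH:5]2CCCCCC2)snc2cc(-c3cc(c(OC)cc3)OC)cn[c:2]21`, compound P, and `c12ncc(n1ccc[c:13]2[NH:10][C:8]([c:12]1ccccc1)=[O:11])-c1cc(NC(Nc2cc(C(F)(F)F)cc(C(F)(F)F)c2)=O)ccc1`, compound Q. In each the step is a rotation about the bond from carbon to nitrogen of an N-aryl amide. In both, the amide nitrogen holds one hydrogen, a carbonyl carbon and a carbon of a fused aromatic ring system. The neural network potential OrbMol v2 yielded both geometries and energies. The differences begin one atom out on either side of the axis. In compound P, carbonyl carbon C6 holds C5, a ring carbon of a saturated seven-membered ring, while in compound Q, carbonyl carbon C8 holds C12, an aromatic carbon of a benzene ring. On the nitrogen side, C4 of compound P lies in a five-membered ring, bonded to sulfur and to the ring-fusion carbon C2. C13 of compound Q lies in a six-membered ring, bonded to a ring-fusion carbon and to a ring carbon bearing hydrogen, and that six-membered ring is fused to a five-membered ring with two nitrogens.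

Keep your eye on the carbonyl oxygen, the landmark for both molecules. C4 and H1 of compound P trade places: C4 is on the side of O7 at the outset, H1 at the finish. The torsion angle O7-C6-N1-H1 of compound P reads 70° at the top, against about 180° at the outset and about 5° at the finish, and at the outset the torsion O7-C6-N1-C4 of compound P is about 0°, at the top -65°, at the finish about -170°. At the top both groups on N1 of compound P lean toward O7, one on each face of the carbonyl plane. Now look at the axis itself. C6-N1 of compound P reads 1.46 Å at the top, against 1.37 Å at the outset and 1.39 Å at the finish. The angle sum at N1 of compound P moves from 360° through about 345° at the top to 360°, and at the outset the departure from flat about C4-N1 of compound P is about 0°, at the top about 25°, at the finish about 0°. The group joined through C6-C5 of compound P turns as well, and C6-C5 of compound P goes from 1.52 Å at the outset to 1.51 Å at the top and to 1.51 Å at the finish.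

Compound Q takes the same course under its own labels. The side of O11 of compound Q is held by C13 at the outset and by H10 at the finish. At the outset C8-N10 of compound Q is 1.37 Å, at the top 1.44 Å, at the finish 1.38 Å. A turn about C8-C12 of compound Q comes with the motion. OrbMol v2 aims to copy ωB97M-V with def2-TZVPD. Now to the cost of the step. The measure is gas-phase electronic energy, from the starting form. The climb takes a 20.0 kcal/mol barrier for compound P, against a barrier of 15.0 kcal/mol for compound Q. Each barrier comes from one starting conformer only. The second minimum of compound P sits 8.0 kcal/mol above the first, which leaves 12.0 kcal/mol for the reverse step of compound P. The step of compound Q ends 5.5 kcal/mol above its start. The barrier of compound P is 5.0 kcal/mol higher than that of compound Q. Read that gap with care. These molecules differ in more than the groups beside the axis. Out on the far edge, the pyridine ring of compound P carries a benzene ring with two methoxy groups, while compound Q carries a urea leading to a benzene ring with two trifluoromethyl groups. Each molecule has a single computed saddle point here, and more may exist.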